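How far has the new carbon-carbon bond come by the time this step reaches its saddle point? I start from the drawing: `[O-][N+:6]([O-])=[C:4](c1cccnc1)c1cccnc1.[CH2:3]=[O:1]>>O=[N+:6]([O-])[C:4](c1cccnc1)(c1cccnc1)[CH2:3][O-:1]`. As drawn, from left to right, this step is an addition of a nitronate to an aldehyde, the carbon-carbon step of the Henry reaction. Partner A is `[O-][N+:6]([O-])=[C:4](c1cccnc1)c1cccnc1`, which bears C4 and N6, and partner B is `[CH2:3]=[O:1]`, which bears O1 and C3.

I read the bonds off the two sides. C4-C3 forms, and that is the one new bond. No bond breaks as drawn. C3-O1 drops to a single bond. C4-N6 drops to a single bond too, and the bond from N6 to one of its oxygens rises to a double bond. What sits on the reacting atoms? C4 carries two pyridine rings and N6. C3 carries two hydrogens and O1. In the product, O1 bears a formal negative charge.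

Which partner gives electrons? I check the frontier orbitals. The gap from the HOMO of partner A to the LUMO of partner B at B3LYP-D3(BJ)/ma-def2-SVP (with p functions on hydrogen), 3.6 eV, is smaller than the gap from the HOMO of partner B to the LUMO of partner A at B3LYP-D3(BJ)/ma-def2-SVP (with p functions on hydrogen), 6.4 eV. Does charge actually move in that direction? I fix the terms for that question now: the bond orders are of Wiberg's kind, in the IAO basis and the charges are IAO charges, at B3LYP-D3(BJ)/ma-def2-SVP (with p functions on hydrogen). At the saddle point, partner A has given up 0.50 e of charge at the transition state. Where does it show on the receiving carbon? The calculation places C3 with a charge of 0.16 e at the reactant end of the path, then C3 with a charge of 0.06 e at the transition state.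

Now the saddle point itself. The optimised structure has a single imaginary frequency of 284i cm-1 and C4-C3 at 1.89 Å at the transition state. How does that compare with the end of the path? There I find C4-C3 at 1.66 Å at the product end of the path. And three of the bonds in play? The saddle point carries C4-C3 with a bond order of 0.56 at the transition state, C4-N6 with a bond order of 1.02 and C3-O1 with a bond order of 1.41. That brings me back to my opening question. C4-C3 has covered 69% of the way to its product bond order. This is a late transition state.

Only now do I ask for energies. For these, what follows is free energy (harmonic, 1 atm) at ωB97M-V/def2-TZVP on geometries from B3LYP-D3(BJ)/ma-def2-SVP (with p functions on hydrogen) in a conductor-like polarizable continuum model of dimethyl sulfoxide wherever nothing else is named, with each barrier counted from the complex of the two partners; the geometries were optimised in that medium too. How high is the climb? The calculation gives a 10.8 kcal/mol barrier in free energy (harmonic, 1 atm) above the complex of the two partners at ωB97M-V/def2-TZVP//B3LYP-D3(BJ)/ma-def2-SVP (with p functions on hydrogen) in a conductor-like polarizable continuum model of dimethyl sulfoxide. Where does the step end? Computed, it closes with an 8.3 kcal/mol reaction energy in free energy (harmonic, 1 atm) between the minima at the two ends of the path at ωB97M-V/def2-TZVP//B3LYP-D3(BJ)/ma-def2-SVP (with p functions on hydrogen) in a conductor-like polarizable continuum model of dimethyl sulfoxide.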